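Hydrogen member: `[CH:2]#[N+:7][CH2-:8].FC(F)[C:1]#[CH:4]>>FC(F)[C:1]1=[CH:4][CH2:8][N:7]=[CH:2]1`. Phenyl member: `c1ccc([C:2]#[N+:7][CH2-:8])cc1.FC(F)[C:1]#[CH:4]>>FC(F)[C:1]1=[CH:4][CH2:8][N:7]=[C:2]1c1ccccc1`.

The two reactions drawn here belong to one class: read from left to right, each is a 1,3-dipolar cycloaddition of a nitrile ylide to an alkyne.

The single change: C2 carries a hydrogen in the hydrogen member and a phenyl group in the phenyl member; every other atom of the two drawings is the same. C2 is itself a reacting atom, so the varied group sits directly on an atom that gains a bond. In both members the ylide is a chain of three atoms, C2, N7 and C8: C2 is triply bonded to N7, N7 carries a formal plus charge, and C8 is a methylene end with a formal minus charge. The partner is the same in both, a terminal alkyne: C4 bears a hydrogen and C1 bears a difluoromethyl group. Two bonds form, C2-C1 and C8-C4, and no bond breaks. C1-C4 is triple in the alkyne and double in the product, and the carbon-nitrogen triple bond of the ylide is a double bond in the product. Each product is a neutral five-membered ring with one nitrogen and four carbons. Going round it from the carbon with the difluoromethyl group: C1, C4, C8, N7, C2. C8 is now the ring's saturated methylene, and in the phenyl member's product the phenyl group stays on C2, next to N7 and C1.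

The kind of energy and the medium stay the same throughout: electronic energy, in the gas phase; no lower barrier is named where the two lie within 1.0 kcal/mol; the two barriers have one kind of zero: the separated molecules; the energies at both levels rest on the geometries optimised at B3LYP-D3(BJ)/def2-SVP.

At M06-2X/def2-TZVP one finds a barrier of 4.2 kcal/mol for the hydrogen member and of 3.1 kcal/mol for the phenyl member; the gap is 1.1 kcal/mol, and the lower barrier is the phenyl member's.

At ωB97M-V/def2-TZVP, the hydrogen member has a barrier of 4.2 kcal/mol and the phenyl member one of 2.8 kcal/mol; between the two lies a gap of 1.4 kcal/mol, the phenyl member being the lower.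

With the change of level the hydrogen member's barrier moves by 0.0 kcal/mol and the phenyl member's by -0.3 kcal/mol; the phenyl member's barrier less the hydrogen member's makes a gap of -1.1 kcal/mol before the change and of -1.4 kcal/mol after, a move of 0.3 kcal/mol.

Over 173 counted pairs, made of 185 reactions of this class, barriers move by 0.4 kcal/mol in the median, gaps by 0.2 kcal/mol, each taken without its sign; in eight of ten pairs the gap moves by 0.3 kcal/mol at most; among the 101 pairs with a called gap at M06-2X/def2-TZVP the order is the same at ωB97M-V/def2-TZVP for 97, the other way round for none and too close to call for 4; this pair is among those counted.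

As for a further pair of this class, take the gap at M06-2X/def2-TZVP as the estimate of the gap at ωB97M-V/def2-TZVP, usually to within 0.3 kcal/mol; a barrier by itself moves by 0.4 kcal/mol in the median, at least twice as far as a gap (0.2 kcal/mol); how true either level is lies outside these numbers.

With 0.3 kcal/mol, the move of this pair's gap lies within the 0.3 kcal/mol that eight of ten keep; the phenyl member has the lower barrier at M06-2X/def2-TZVP and at ωB97M-V/def2-TZVP alike: the order holds.

How often such an estimate holds was counted on some computed cases of the class; for further cases it may hold less often.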